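Which bonds have to be made and broken in `CC(C)/[CH:5]=[S+:2]/[O-:1].N#Cc1cccc([C:8]#[CH:6])c1>>CC(C)[C@H:5]1[S:2][O:1][CH:6]=[C:8]1c1cccc(C#N)c1`? C5-C8 and O1-C6 are new bonds, and each ties one molecule to the other. C5 carries the isopropyl group, C8 carries the benzene ring with its cyano group, and C6 is the terminal alkyne carbon. C5-S2 drops to a single bond. C8-C6, drawn as a triple bond in `[CH:6]#[C:8]c1cccc(C#N)c1`, is a double bond in `CC(C)[C@H:5]1[S:2][O:1][CH:6]=[C:8]1c1cccc(C#N)c1`. The product holds a five-membered ring of C5, S2, O1, C6 and C8.

The step drawn here, read from left to right, is a 1,3-dipolar cycloaddition of a sulfine (a thiocarbonyl oxide) to an alkyne.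

On which structures do the energies rest? The saddle point and the minima on both sides were optimised at B3LYP-D3(BJ)/def2-SVP in gas phase, and at the saddle point the reacting atoms form a ring of five atoms. Every other level in this account is a single point on those geometries.

How high is the barrier at the level of the geometry, and what reaction energy belongs to it? Barriers are counted from the separated molecules; unless something else is named they are given in electronic energy, in the gas phase, at B3LYP-D3(BJ)/def2-SVP. The calculation gives a 9.1 kcal/mol barrier in electronic energy above the separated molecules at B3LYP-D3(BJ)/def2-SVP in the gas phase. Beside it stands a reaction energy of -66.7 kcal/mol in electronic energy between the separate, relaxed molecules of the two sides at B3LYP-D3(BJ)/def2-SVP in the gas phase.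

What does B3LYP/6-31G(d) give on the same geometries? The answer for the saddle point is a 19.7 kcal/mol barrier in electronic energy above the separated molecules at B3LYP/6-31G(d)//B3LYP-D3(BJ)/def2-SVP in the gas phase. Its counterpart for the whole step is a reaction energy of -54.6 kcal/mol in electronic energy between the separate, relaxed molecules of the two sides at B3LYP/6-31G(d)//B3LYP-D3(BJ)/def2-SVP in the gas phase. In electronic energy in the gas phase, the change from B3LYP-D3(BJ)/def2-SVP to B3LYP/6-31G(d)//B3LYP-D3(BJ)/def2-SVP raises the barrier, counted from the separated molecules, by 10.7 kcal/mol.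

Which numbers belong to PBE0-D3(BJ)/def2-SVP? Here the saddle point stands at an 8.3 kcal/mol barrier in electronic energy above the separated molecules at PBE0-D3(BJ)/def2-SVP//B3LYP-D3(BJ)/def2-SVP in the gas phase. For the step as drawn there is a reaction energy of -74.1 kcal/mol in electronic energy between the separate, relaxed molecules of the two sides at PBE0-D3(BJ)/def2-SVP//B3LYP-D3(BJ)/def2-SVP in the gas phase. In electronic energy in the gas phase, the change from B3LYP-D3(BJ)/def2-SVP to PBE0-D3(BJ)/def2-SVP//B3LYP-D3(BJ)/def2-SVP moves the barrier, counted from the separated molecules, by 0.8 kcal/mol, which counts as about the same.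

And with the other basis set, at PBE0-D3(BJ)/def2-TZVP? On those same geometries there is now a 16.5 kcal/mol barrier in electronic energy above the separated molecules at PBE0-D3(BJ)/def2-TZVP//B3LYP-D3(BJ)/def2-SVP in the gas phase. The two sides of the step are separated by a reaction energy of -55.7 kcal/mol in electronic energy between the separate, relaxed molecules of the two sides at PBE0-D3(BJ)/def2-TZVP//B3LYP-D3(BJ)/def2-SVP in the gas phase. In electronic energy in the gas phase, the change from B3LYP-D3(BJ)/def2-SVP to PBE0-D3(BJ)/def2-TZVP//B3LYP-D3(BJ)/def2-SVP raises the barrier, counted from the separated molecules, by 7.5 kcal/mol.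

What comes from M06-2X/6-311+G(d,p)? The saddle point here has a 15.0 kcal/mol barrier in electronic energy above the separated molecules at M06-2X/6-311+G(d,p)//B3LYP-D3(BJ)/def2-SVP in the gas phase. With it goes a reaction energy of -62.9 kcal/mol in electronic energy between the separate, relaxed molecules of the two sides at M06-2X/6-311+G(d,p)//B3LYP-D3(BJ)/def2-SVP in the gas phase. In electronic energy in the gas phase, the change from B3LYP-D3(BJ)/def2-SVP to M06-2X/6-311+G(d,p)//B3LYP-D3(BJ)/def2-SVP raises the barrier, counted from the separated molecules, by 5.9 kcal/mol.

One level remains: what does ωB97X-D/def2-TZVP give? On those geometries the calculation arrives at a 23.1 kcal/mol barrier in electronic energy above the separated molecules at ωB97X-D/def2-TZVP//B3LYP-D3(BJ)/def2-SVP in the gas phase. For the whole step there is a reaction energy of -51.1 kcal/mol in electronic energy between the separate, relaxed molecules of the two sides at ωB97X-D/def2-TZVP//B3LYP-D3(BJ)/def2-SVP in the gas phase. In electronic energy in the gas phase, the change from B3LYP-D3(BJ)/def2-SVP to ωB97X-D/def2-TZVP//B3LYP-D3(BJ)/def2-SVP raises the barrier, counted from the separated molecules, by 14.0 kcal/mol.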